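Which groups sit on the reacting atoms? The reaction as drawn is `F[C:3][F:9].CC[C:4]#[C:8]c1ccc(C(C)=O)cc1>>CC[C:4]1=[C:8](c2ccc(C(C)=O)cc2)[C@:3]1(F)[F:9]`. C3 bears two fluorine atoms, F9 among them, and no other group. C4 bears an ethyl group through its methylene carbon. C8 bears a benzene ring directly, and the ring position opposite C8 carries an acetyl group.

As drawn, from left to right, this step is an addition of a singlet carbene to an alkyne (a cyclopropene forms).

What is each molecule? The left side holds two separate molecules. The first, `F[C]F`, is a neutral carbon with two fluorine atoms as its only partners. The second, `CC[C:4]#[C:8]c1ccc(C(C)=O)cc1`, is an alkyne with two unlike ends, and its triple bond joins C4 and C8. The right side holds one molecule, the cyclopropene `CCC1=C(c2ccc(C(C)=O)cc2)C1(F)F`.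

Which bonds are new, and which are gone? Two bonds form, C3-C4 and C3-C8, each from the carbene carbon to one end of the alkyne. No bond breaks as drawn. C4-C8 is a triple bond in the alkyne and a double bond in the product.

What does the ring contain? The product has a three-membered ring of three carbons, and its double bond lies inside that ring.

What surrounds each reacting atom on the right? C3 has four neighbours, two fluorine atoms along with C4 and C8, where it had two neighbours on the left. C4 and C8 have three neighbours each, where each had two.

Electronic energies in the gas phase are used throughout; reaction energies are differences between the separate, relaxed molecules of the two sides; one set of geometries, optimised at B3LYP-D3(BJ)/def2-SVP, serves both levels.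

For this step the calculation gives a reaction energy of -54.2 kcal/mol at M06-2X/def2-TZVP and of -51.4 kcal/mol at ωB97M-V/def2-TZVP: the reaction energy shifts by +2.8 kcal/mol.

For this class (239 counted steps), the same change of level shifts the reaction energy by +2.7 kcal/mol in the median, by +1.9 kcal/mol to +3.4 kcal/mol in eight of ten; among those counted, this step lies inside that span.

For a further step of this class, the reaction energy at ωB97M-V/def2-TZVP is estimated as the one at M06-2X/def2-TZVP plus 2.7 kcal/mol; the margin is 0.8 kcal/mol, as far as that span reaches from the median; the margin tells how well the one level can stand in for the other in this class, not how accurate either is.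

Applied to this step, the rule turns -54.2 kcal/mol into -51.5 kcal/mol (plus 2.7 kcal/mol); at ωB97M-V/def2-TZVP the calculation gives -51.4 kcal/mol, a gap of 0.1 kcal/mol, inside the margin.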